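The forecaster could see the two drawn structures, the list of bonds that change, and the method to be used. It could see no energy, no distance and no bond order from the calculation.

The starting material `Brc1ccc([C:7]#[C:6][CH2:2][O:5][CH:4]=[CH2:9])cc1` is a vinyl ether whose oxygen O5 carries a methylene group C2, and C2 is attached to an alkyne, C6 and C7, that ends in the bromophenyl ring. The product `Brc1ccc([C:7]([CH2:9][CH:4]=[O:5])=[C:6]=[CH2:2])cc1` has C9 attached to C7, an aldehyde at C4 and O5, and an allene running from C7 through C6 to C2. C9-C7 forms and O5-C2 breaks. The reacting atoms C9, C4, O5, C2, C6 and C7 make up a ring of six atoms at the transition state.

The forecaster reasoned that gas-phase shifts of this family have a typical barrier height. It expected the aryl group on C7 to bring that figure down somewhat, and it thought that the chosen functional would do the same. For the geometry, the forecaster thought that the new carbon-carbon contact would still be long at the top of the hill, and it expected the aryl group to lengthen it slightly. The forecaster argued that the cleavage of the carbon-oxygen bond would be helped along by the incipient carbonyl group, so that bond should already be clearly stretched. Since both bonds were expected to lie at intermediate values and the energy release was judged moderate, the forecaster concluded that the transition state would be central.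

Now to the optimised saddle point, starting with the new carbon-carbon contact. The structure has C9-C7 measuring 2.26 Å at the transition state, on the way to C9-C7 measuring 1.52 Å at the product end of the path. The blind forecast of 2.25 Å for C9-C7 at the transition state was 0.01 Å too short, which counts as a hit. The ether bond starts out with O5-C2 measuring 1.42 Å at the reactant end of the path, and the saddle point shows O5-C2 measuring 1.87 Å at the transition state. For this bond, the forecast of 1.95 Å for O5-C2 was 0.08 Å too long, which counts as a hit.

Distances alone do not say how much bonding is left, and bond orders are the next thing to look at; bond orders are Wiberg bond orders in the IAO basis and charges are IAO charges, at B3LYP-D3(BJ)/def2-SVP. The calculation finds a C9-C7 bond order of 0.31 at the transition state and an O5-C2 bond order of 0.46. Across the pair, the two forming and breaking bonds have made 41% of their change in bond order on average. On where the saddle point lies along the path: the blind forecast that the transition state would be central holds: the transition state is central.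

What remains is the height of the climb. By way of convention, barriers are counted from the minimum at the reactant end of the path; unless something else is named they are given in electronic energy, in the gas phase, at B3LYP-D3(BJ)/def2-TZVP//B3LYP-D3(BJ)/def2-SVP. The rearrangement comes out with a barrier of 26.7 kcal/mol in electronic energy above the minimum at the reactant end of the path at B3LYP-D3(BJ)/def2-TZVP//B3LYP-D3(BJ)/def2-SVP in the gas phase. As to that height, the blind forecast of 28.0 kcal/mol for the barrier in electronic energy above the minimum at the reactant end of the path at B3LYP-D3(BJ)/def2-TZVP//B3LYP-D3(BJ)/def2-SVP in the gas phase was 1.3 kcal/mol too high, which counts as a hit.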